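`c1(C#Cc2sc3c(CCN(C3)[C:7]([C@H:6]3[O:5][CH2:4][CH2:1][CH2:2][CH2:3]3)=O)n2)ccccc1`

Both sides of this step carry the same atoms, the same bonds and the same configuration at C6, and one drawing serves for start and end: `c1(C#Cc2sc3c(CCN(C3)[C:7]([C@H:6]3[O:5][CH2:4][CH2:1][CH2:2][CH2:3]3)=O)n2)ccccc1`. Reading along it, a phenyl group sits on an alkyne, the alkyne sits on a thiazole, the thiazole is fused to the ring holding the amide nitrogen, and the amide carbonyl carbon C7 is bonded to C6. The moving part is the ring C6-C3-C2-C1-C4-O5, with O5 bonded to both C4 and C6. What happens here is a tetrahydropyran ring leaving its chair. From the chair the ring goes over to a twist-boat. Behind both energies and geometries stands OrbMol v2 (a neural network potential). C7 on C6 is axial in the starting chair. A chair with an axial group need not be the lower of the ring's two chairs.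

The forecaster took the ring as a saturated ether and began from the familiar cost of leaving a chair, reckoned somewhat lower than in cyclohexane because the shorter bonds to O5 and the small torsional demand around oxygen made the ring easier to deform. In the forecaster's view the start was not the best chair: C7 sat beside the ring oxygen, pressed against the axial hydrogens on C2 and C4, and the short bonds at O5 tightened that contact. The forecaster thought this lifted the reference minimum, though a polar attraction between the carbonyl and the ring oxygen in the gas phase was taken to offset part of it. Moving towards the twist-boat splayed the group outward, so the forecaster had both the transition region and the end point falling relative to the start, the end point by more. The forecaster judged the fused thiazole and alkyne portion remote, rotating along with the amide and adding little, with the carbonyl perhaps keeping some favourable contact with the ring in the twisted form. The forecaster therefore committed to a barrier slightly below that of the parent ring and a twist-boat moderately above the start.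

Now the calculation. Gas-phase electronic energy is meant, counted from the starting form. The ring makes a climb of 9.9 kcal/mol to the saddle point. The path was followed from a single initial conformer. On the barrier the forecaster gave 9.5 kcal/mol, which is 0.4 kcal/mol too low. The step ends 5.3 kcal/mol above its start. The end form sits behind a barrier of 4.6 kcal/mol for the way back. For the end minus the start the guess came to 4.5 kcal/mol, 0.8 kcal/mol too low. The potential mimics ωB97M-V with def2-TZVPD. The total pucker of the ring is 0.55 Å in the chair, 0.58 Å in the transition structure and 0.77 Å in the twist-boat. Other ways out of this chair, and the other chair, were not computed.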